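Take this step, class: `C1CC2[C@H](CN1CC2)NC(=O)c1cn2cc[c:8]([Cl:9])cc2c1.c1cc(cc[c:3]1[O-:6])F>>C1CN2C[C@@H](C1CC2)NC(c1cc2c[c:8]([O:6][c:3]3ccc(F)cc3)ccn2c1)=O.[Cl-:9]`.

What catches the eye at a glance? The forecaster thought the chlorine-bearing ring had no nitro or cyano type of activation. It reasoned that the carboxamide on the five-membered ring was the only acceptor, and it judged that group poorly placed to take up charge from C8. What would the displacement look like, then? The forecaster expected at most a very shallow addition intermediate, and it pictured O6 arriving as Cl9 departs in a single displacement.

And the nucleophile? The forecaster judged the 4-fluorophenoxide a weak, delocalised nucleophile. It reasoned that this should make the intrinsic climb steep. What pulls the other way? The forecaster expected attraction between the anion and the polar substrate to offset part of that climb. It assumed the amide hydrogen and the cage amine could help with the charge. It concluded that part of the climb should remain as the barrier.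

And the geometry? The forecaster judged the step close to thermoneutral, and it reasoned that the transition state should be fairly central. It expected C8-Cl9 to be plainly stretched from its length in the reactant. It expected C8-O6 to be longer than in the product ether.

Now turn to the calculation. In kind, the step is an attack of an anionic nucleophile at an aromatic carbon that bears a halogen. Both geometries and energies were obtained with OrbMol v2 (a neural network potential). Counting starts at the separated molecules, in gas-phase electronic energy, save where noted.

How high is the climb? This step carries a 2.5 kcal/mol barrier. The blind forecast of 14.0 kcal/mol for the barrier was 11.5 kcal/mol too high. The path was followed from a single initial conformer.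

What do the bonds look like at the transition state? Charges and Wiberg bond orders are those of GFN2-xTB. The transition state carries a bond order of 0.60 for C8-O6 in the transition state beside a bond order of 0.83 for C8-Cl9. On the phenoxide side you find a bond order of 1.14 for C3-O6.

Next, take the bond to chlorine. The reactant shows a C8-Cl9 distance of 1.75 Å at the path's start, and the transition state shows C8-Cl9 measuring 1.84 Å at the saddle. The forecast of 2.15 Å for C8-Cl9 lay 0.31 Å too long.

And the bond to oxygen? The product shows C8-O6 of length 1.37 Å at the end of the path, and the transition state shows C8-O6 measuring 1.67 Å at the transition state. The forecast of 1.83 Å for C8-O6 proved 0.16 Å too long. The potential approximates ωB97M-V with def2-TZVPD. To match DFT on steps of this kind, the energy of the saddle point was lowered by three tenths of a kcal/mol.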